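In `C[C:8]([O:5][CH2:7][C:9](c1ccc(Br)cc1)=[CH2:6])=[S:4]>>C[C:8](=[O:5])[S:4][CH2:6][C:9](c1ccc(Br)cc1)=[CH2:7]`, S4-C6 forms and O5-C7 breaks. The reactant is a thionoester: C8 carries a methyl group, a double bond to S4 and a single bond to O5. From O5 the chain runs to the methylene carbon C7 and on to C9, the middle carbon of an allyl unit, whose other end is the methylene carbon C6, joined to C9 by a double bond. C9 also carries a benzene ring with a bromine atom para to the point of attachment, and that ring is the one substituent on the allyl unit. At the saddle point the reacting atoms form a chair-shaped ring of six atoms. The product is a thioester, in which C8-O5 rises to a double bond and S4-C8 drops to a single bond, leaving S4 between C8 and C6. In the allyl unit C9-C6 drops to a single bond and C7-C9 rises to a double bond, and C7 is now the terminal methylene carbon. This reaction's class has a card (a summary in numbers, counted over reactions of one class), which rests on 34 reactions of our own computing; each is, as drawn, a [3,3] rearrangement of an O-allylic thiono compound to the S-allylic thiolo compound, drawn as one step; all of them start from an O-allylic S-methyl xanthate, N,N-dimethylthionocarbamate, O-methyl thionocarbonate or thionoacetate whose allyl part bears one group, an aromatic ring, on the middle carbon, an O-allyl S-aryl xanthate, or an O-allyl thionoester with an aromatic ring on the thiocarbonyl carbon; where a reaction has more than one path, the card counts the one that passes through a chair-shaped saddle point. Measured from the minimum at the reactant end of the path, every barrier here is an electronic energy at ωB97M-V/def2-TZVP//B3LYP-D3(BJ)/def2-SVP in the gas phase. 24.4 kcal/mol is the card's median barrier, and 20.8 kcal/mol to 32.6 kcal/mol holds eight of ten of its barriers. The card's test on itself: each member is left out in turn and given the median of the others; the mean absolute error is 3.7 kcal/mol, and 47% of the estimates lie within two kcal/mol. The card's estimate for this reaction, made without it, comes to 24.0 kcal/mol. The barrier that the calculation finds for this reaction is 32.6 kcal/mol. This reaction's barrier falls at the upper edge of the span of eight of ten of the card's barriers, within 0.1 kcal/mol of that end. At 8.6 kcal/mol too low, the estimate's miss is larger than the card's mean error of 3.7 kcal/mol. At the saddle point, S4-C6: between 2.55 Å and 2.68 Å in eight of ten of the card's reactions, 2.59 Å by the card's estimate, 2.58 Å in the calculation; O5-C7: between 1.88 Å and 1.92 Å in eight of ten of the card's reactions, 1.91 Å by the card's estimate, 1.89 Å in the calculation.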